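`CC(C)(C)[CH:1]=[N+:2]=[N-:5].[CH:6]#[CH:8]>>CC(C)(C)[C@@H:1]1[N:2]=[N:5][CH:8]=[CH:6]1`

`c1ccc([CH:1]=[N+:2]=[N-:5])cc1.[CH:6]#[CH:8]>>c1ccc([C@@H:1]2[N:2]=[N:5][CH:8]=[CH:6]2)cc1`

Taken from left to right as drawn, the one reaction is a 1,3-dipolar cycloaddition of a diazo compound to an alkyne and so is the other.

The tert-butyl member and the phenyl member share their reacting atoms and their labels. On the left-hand side of each stand two separate molecules: a diazo compound with the chain C1, N2, N5, where N2 carries a formal plus charge and N5 a formal minus charge, and the alkyne, with C6 triply bonded to C8. On the right-hand side of each stands one molecule, a five-membered ring running C1, N2, N5, C8, C6 and back to C1, with no formal charges. Two bonds are new on the right: C1-C6 and N5-C8. C1-N2 drops to a single bond, and C6-C8 drops to a double bond. C1 starts with one hydrogen and one group and ends as a ring carbon holding that hydrogen, that group, N2 and C6. The one change between the members is that group: tert-butyl in the one, attached through its central carbon, and phenyl in the other, attached through a ring carbon. On both sides of each reaction it sits directly on C1, an atom whose bonds change.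

Which member has the lower, that is the more negative, reaction energy is said only for differences above 1.0 kcal/mol; the structures of reactants and products were optimised once, at B3LYP-D3(BJ)/def2-SVP, and their harmonic frequencies come from that level too; one definition serves both members: right-hand side less left-hand side, taken between the separate, relaxed molecules of the two sides; only the kind of energy changes; level and medium stay B3LYP-D3(BJ)/def2-SVP and the gas phase; free energy is meant at 298.15 K, with each molecule as an ideal gas at 1 atm; two molecules end as one in both reactions: translation and rotation are given up for vibration, a loss of entropy that the free energy counts and the electronic energy does not.

Taken in electronic energy, the reaction energy is -58.1 kcal/mol in the tert-butyl member's case and -49.7 kcal/mol in the phenyl member's: the tert-butyl member is lower in reaction energy by 8.4 kcal/mol.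

For the reaction energy in free energy the calculation returns -41.0 kcal/mol for the tert-butyl member and -34.4 kcal/mol for the phenyl member: the tert-butyl member is lower in reaction energy by 6.6 kcal/mol.

Run the phenyl member's reaction forwards and the tert-butyl member's backwards, on paper: the energy of that exchange is the phenyl member's reaction energy less the tert-butyl member's.

On going from electronic energy to free energy the reaction energy of the tert-butyl member shifts by +17.1 kcal/mol, the one of the phenyl member by +15.3 kcal/mol; with its sign, the difference is +8.4 kcal/mol before and +6.6 kcal/mol after the change, 1.8 kcal/mol apart.

The count for this class covers 329 pairs built from 315 reactions: the median sizes are 17.5 kcal/mol for the shift of a reaction energy and 0.5 kcal/mol for the change of a difference; in eight pairs out of ten the change stays at 1.3 kcal/mol or less; 261 pairs can be ranked in electronic energy, and in free energy the ranking is unchanged in 231, reversed in none and lost, as too close, in 30; that count includes this pair.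

For a pair of the class that was not counted, take the difference in free energy to be its value in electronic energy: within 1.3 kcal/mol of that value eight times out of ten; of the 261 ranked pairs the ranking survives in 231; single reaction energies are shifted at least twice as much, 17.5 kcal/mol against 0.5 kcal/mol in the median; agreement between the two settings is counted; the accuracy of the harmonic treatment is a separate matter.

For this pair the rule is off by 1.8 kcal/mol, a miss outside the 1.3 kcal/mol that covers eight pairs in ten; and the tert-butyl member keeps the lower reaction energy from electronic energy to free energy.

How often such an estimate holds was counted on some computed cases of the class; for further cases it may hold less often.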